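Which bonds have to be made and which broken in `O=c1o[cH:4][cH:6][cH:3][cH:5]1.CN(C)C(=O)[C:8]#[CH:9]>>CN(C)C(=O)[C:8]1=[CH:9][C@H:4]2OC(=O)[C@@H:5]1[CH:3]=[CH:6]2`?

Two bonds have to be made, C5-C8 and C4-C9, and the drawing breaks none outright. As drawn, from left to right, this step is a Diels-Alder reaction of a 2-pyrone with an alkyne.

Take the left side. The pyrone `O=c1[cH:5][cH:3][cH:6][cH:4]o1` is a ring with one oxygen among its carbons and a carbonyl on the carbon next to that oxygen. Its ring carbons C4 and C5 are the reacting ends of the diene: C4 is bonded to the ring oxygen, C5 to the carbonyl carbon, and each carries one hydrogen. The alkyne `[CH:9]#[C:8]C(=O)N(C)C` has the dimethylamide group on C8 and one hydrogen on C9.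

On the right side stands `CN(C)C(=O)[C:8]1=[CH:9][C@@H:4]2[CH:6]=[CH:3][C@H:5]1C(=O)O2`, a bridged bicycle with C4 and C5 as its bridgeheads, both drawn as stereocentres. Three bridges of two atoms each join them: C6 and C3, then C9 and C8, then the ring oxygen and the carbonyl carbon. In the drawn diene, C6-C4 and C5-C3 each drop to a single bond, and C3-C6 rises to a double bond. C8-C9 is a triple bond on the left and a double bond on the right.

All energies are electronic energies in the gas phase; by reaction energy is meant the difference between the separate, relaxed molecules of the two sides; both levels are run on one set of geometries, from B3LYP-D3(BJ)/def2-SVP. The reaction energy of this step is -38.1 kcal/mol at B3LYP-D3(BJ)/def2-SVP, -30.9 kcal/mol at B3LYP-D3(BJ)/def2-TZVP; the shift is +7.2 kcal/mol. Among the 389 steps counted for this class, the median shift is +7.0 kcal/mol and eight of ten fall between +6.3 kcal/mol and +8.0 kcal/mol; this step, one of those counted, lies inside that span. On a further step of the class, add 7.0 kcal/mol to its reaction energy at B3LYP-D3(BJ)/def2-SVP to estimate the one at B3LYP-D3(BJ)/def2-TZVP, with a margin of 1.0 kcal/mol, as far as that span reaches from the median; that margin is on the change of level alone. On this step: -38.1 kcal/mol plus 7.0 kcal/mol gives -31.1 kcal/mol, against -30.9 kcal/mol at B3LYP-D3(BJ)/def2-TZVP, 0.2 kcal/mol away, inside the margin. B3LYP-D3(BJ)/def2-TZVP puts this step's reaction energy too high: on the same geometries ωB97M-V/def2-TZVP gives -40.5 kcal/mol.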